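The question is how the four ring-forming paths open to `CS/[CH:6]=[CH:2]/[CH:4]=[CH2:5]` and `c1cc(C[CH:3]=[O:8])ccn1` compare in their transition states and their barriers.

The methylthio group sits on C6, one end of the chain C6, C2, C4, C5, and C5 at the other end is a methylene end. The carbon-carbon double bonds of the chain lie between C6 and C2 and between C4 and C5. C3 is the aldehyde carbon; it is double-bonded to O8 and carries the pyridylmethyl group.

Two pairings of these ends are possible. The meta pairing, drawn for the exo meta path as `CS/[CH:6]=[CH:2]/[CH:4]=[CH2:5].c1cc(C[CH:3]=[O:8])ccn1>>CS[C@H:6]1[CH:2]=[CH:4][CH2:5][C@H:3](Cc2ccncc2)[O:8]1`, forms C5-C3 and C6-O8, and its product has sulfur and oxygen on the same ring carbon, C6. The ortho pairing, drawn for the endo ortho path as `CS/[CH:6]=[CH:2]/[CH:4]=[CH2:5].c1cc(C[CH:3]=[O:8])ccn1>>CS[C@@H:6]1[CH:2]=[CH:4][CH2:5][O:8][C@@H:3]1Cc1ccncc1`, forms C6-C3 and C5-O8, and its product has the methylthio and pyridylmethyl groups on the neighbouring ring carbons C6 and C3. In both pairings the product is a six-membered ring holding C6, C2, C4, C5, C3 and O8. C3-O8 drops to a single bond, C2-C6 and C4-C5 drop to single bonds, and C2-C4 rises to a double bond. Each pairing comes in an endo and an exo form with the same bonds. The four paths are named exo meta, endo meta, endo ortho and exo ortho. At each transition state the six reacting atoms form a ring.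

The forecaster reasoned that the sulfur lone pair would push electron density through the chain and make C5 the most nucleophilic atom. It reasoned that C3 should be the electrophilic end of the carbonyl group and O8 its electron-rich end. The forecaster judged that joining C5 to C3 and O8 to C6 would be the electronically matched pairing. It expected that sulfur and oxygen on one carbon would add a stabilizing interaction at the transition state. The forecaster expected that both meta paths would lie below both ortho paths. The forecaster expected that endo meta would lie slightly below exo meta, because the pyridylmethyl arm could make an attractive contact with the diene. The forecaster expected that the endo approach would force the substituents on C3 and C6 into each other, so exo ortho should lie below endo ortho.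

What follows is electronic energy at ωB97M-V/def2-TZVP on geometries from B3LYP-D3(BJ)/def2-SVP in the gas phase, with each barrier counted from the separated molecules, wherever nothing else is named. On the four barriers: the blind forecast that the barriers would rise in the order the endo meta path, the exo meta path, the exo ortho path and the endo ortho path holds as far as the calculation tells them apart: in rising order of the barrier in electronic energy above the separated molecules at ωB97M-V/def2-TZVP//B3LYP-D3(BJ)/def2-SVP in the gas phase: the endo meta path, 17.8 kcal/mol, and the exo meta path, 17.9 kcal/mol, about the same; the endo ortho path, 23.7 kcal/mol, and the exo ortho path, 24.5 kcal/mol, about the same.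

Within the meta pairing, the barrier in electronic energy above the separated molecules at ωB97M-V/def2-TZVP//B3LYP-D3(BJ)/def2-SVP in the gas phase of the endo meta path and that of the exo meta path lie 0.1 kcal/mol apart, which counts as about the same. The endo meta path and the exo meta path lie too close to name a winner. Turning to the ortho pairing, the barrier in electronic energy above the separated molecules at ωB97M-V/def2-TZVP//B3LYP-D3(BJ)/def2-SVP in the gas phase of the endo meta path lies 5.9 kcal/mol below that of the endo ortho path. The barrier in electronic energy above the separated molecules at ωB97M-V/def2-TZVP//B3LYP-D3(BJ)/def2-SVP in the gas phase of the endo meta path lies 6.7 kcal/mol below that of the exo ortho path.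

The next question is what the saddle points look like. Charges are IAO charges and bond orders are Wiberg bond orders in the IAO basis, at B3LYP-D3(BJ)/def2-SVP. The meta pairing comes with lengths of 1.92 Å for C5-C3 and 2.26 Å for C6-O8 at the transition state of the exo meta path. At the transition state of the exo meta path, C5-C3 is further along than C6-O8, and the transition state of the exo meta path is early. The calculation then has lengths of 1.80 Å for C5-C3 and 2.36 Å for C6-O8 at the transition state of the endo meta path. At the transition state of the endo meta path, C5-C3 is further along than C6-O8, and the transition state of the endo meta path is central. The ortho pairing comes with lengths of 2.09 Å for C6-C3 and 1.96 Å for C5-O8 at the transition state of the endo ortho path and lengths of 2.11 Å for C6-C3 and 1.95 Å for C5-O8 at the transition state of the exo ortho path. The transition state of the endo ortho path is central, and the transition state of the exo ortho path is central.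

The oxygen atom is the next place to look. The meta pairing shows O8 with a charge of -0.52 e at the transition state of the exo meta path and O8 with a charge of -0.54 e at the transition state of the endo meta path. The ortho pairing shows O8 with a charge of -0.43 e at the transition state of the endo ortho path and O8 with a charge of -0.43 e at the transition state of the exo ortho path.

Does the charge on O8 go along with the barrier here?

Among the four paths, in every pair that differs in both, the lower barrier in electronic energy above the separated molecules at ωB97M-V/def2-TZVP//B3LYP-D3(BJ)/def2-SVP in the gas phase goes with the more negative charge on O8 at the transition state.

Now the reaction energies. In rising order of the reaction energy in electronic energy between the separate, relaxed molecules of the two sides at ωB97M-V/def2-TZVP//B3LYP-D3(BJ)/def2-SVP in the gas phase: the exo meta path, -33.3 kcal/mol; the endo meta path, -30.3 kcal/mol; the endo ortho path, -28.9 kcal/mol, and the exo ortho path, -28.8 kcal/mol, about the same.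

Does the reaction energy go along with the barrier on these four paths?

Among the four paths, in every pair that differs in both, the lower barrier in electronic energy above the separated molecules at ωB97M-V/def2-TZVP//B3LYP-D3(BJ)/def2-SVP in the gas phase goes with the lower reaction energy between the separate, relaxed molecules of the two sides.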